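Notes to self on this one. Start at the reactant end of the path, where every bond is still as drawn: `N#C[C:5]1=[C:6](C(F)(F)F)[C@H:3]2O[C@@H:1]1[CH:2]=[CH:8]2>>N#C[C:5]#[C:6]C(F)(F)F.o1[cH:3][cH:8][cH:2][cH:1]1`. Left of the arrow stands one neutral molecule, right of it stand two.

The step drawn here, read from left to right, is a retro-Diels-Alder loss of an alkyne from a 7-oxanorbornadiene to a furan.

Walking through the labelled reactant: C1 and C3 are the two bridgeheads. Each bears one hydrogen, and each is bonded to the bridging oxygen. Three bridges run between them. The oxygen is the one-atom bridge. C2 and C8, each with one hydrogen, form a two-carbon bridge with a double bond between them. C5 and C6 form the other two-carbon bridge, also joined by a double bond, with C5 attached to C1 and C6 attached to C3. The substituents all sit on this second bridge: C5 bears the cyano group and C6 bears the trifluoromethyl group. The six carbons C1, C2, C8, C3, C6 and C5 make a six-membered ring, and the oxygen closes two five-membered rings on it, one through C2 and C8, the other through C5 and C6.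

The two ends of the substituted bridge differ. C1-C5 joins a bridgehead to the carbon with the cyano group, and C3-C6 joins the other bridgehead to the carbon with the trifluoromethyl group, so these two bonds are different bonds in the drawing.

Now what changes. Two bonds break, C3-C6 and C1-C5, and no bond forms between atoms that were apart. That frees C5 and C6 from the bridgeheads as one unit. C5-C6 goes from the double bond of the reactant to the triple bond of the alkyne, with the cyano group still on C5 and the trifluoromethyl group still on C6. The five-membered ring through C2 and C8 stays behind and becomes the furan. In it, C8-C2 drops to a single bond, C3-C8 rises to a double bond, and C2-C1 rises to a double bond. The oxygen stays bonded to C1 and C3, and each of the four ring carbons keeps its hydrogen.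

Energies are electronic, at B3LYP-D3(BJ)/def2-SVP in the gas phase, counted from the minimum at the reactant end of the path; how far a bond has come means the share made of its change in Wiberg bond order between the path's two ends. This step's barrier is 29.7 kcal/mol and its reaction energy +13.4 kcal/mol. The saddle point in numbers: C3-C6 1.92 Å (bond order 0.50) and C1-C5 2.49 Å (bond order 0.24). The 224 steps of its class, computed alike, have a median of 60% for how far the two breaking bonds have come at the saddle point, and eight of ten lie between 59% and 63%; here it is 61% on the mean: this step lies inside that span. Halved at the median of their reaction energies, +11.2 kcal/mol, these steps show a median of 60% at the saddle points of the less uphill half and of 61% in the other half: within a point of each other: in this class the two halves do not part; this step is of the more uphill half. Three classes, computed alike and ordered by their median reaction energies, each with that median and, behind it, the median of how far the bonds have come at its saddle points: 395 steps of the kind a 1,3-dipolar cycloaddition of a nitrile sulfide to an alkyne: -75.2 kcal/mol, 18%; 1,493 steps of the kind a 1,3-dipolar cycloaddition of a nitrile oxide to an alkene: -34.6 kcal/mol, 26%; this step's own class, 224 steps: +11.2 kcal/mol, 60%. In this step's class the bonds have come within 3 points of the class's median in eight of ten or more of the steps: so much to allow for on a next step of the class. With the geometries unchanged, a better level, ωB97M-V/def2-TZVP, gives this step a barrier of 38.7 kcal/mol and a reaction energy of +19.9 kcal/mol. At ωB97M-V/def2-TZVP the median reaction energy for this step's class would be about +14 kcal/mol in place of +11.2 kcal/mol. At ωB97M-V/def2-TZVP the median reaction energy for the 1,3-dipolar cycloaddition of a nitrile sulfide to an alkyne would be about -83 kcal/mol in place of -75.2 kcal/mol. At ωB97M-V/def2-TZVP the median reaction energy for the 1,3-dipolar cycloaddition of a nitrile oxide to an alkene would be about -45 kcal/mol in place of -34.6 kcal/mol.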